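`C=C/[CH:9]=[C:4](c1ccc(C(F)(F)F)cc1)\[CH:6]=[CH:7]/[CH3:8]>>C=C[CH2:9]/[C:4](c1ccc(C(F)(F)F)cc1)=[CH:6]\[CH:7]=[CH2:8]`

`C=C/[CH:9]=[C:4](Cl)\[CH:6]=[CH:7]/[CH3:8]>>C=C[CH2:9]/[C:4](Cl)=[CH:6]\[CH:7]=[CH2:8]`

As drawn, from left to right, either reaction is a [1,5]-sigmatropic hydrogen shift.

The 4-(trifluoromethyl)phenyl member and the chloro member share one backbone: an open chain of seven carbon atoms with three conjugated carbon-carbon double bonds, which makes each reactant a triene. One end of the chain is the methyl carbon C8; at the other end, a vinyl group sits on C9. The reacting hydrogen, H8, starts on C8. In both members the bond H8-C9 forms and the bond H8-C8 breaks, and H8 thereby passes between the two ends of the five-carbon stretch C8, C7, C6, C4, C9. Along that stretch, C4-C9 and C7-C6 each drop to a single bond. C8-C7 and C6-C4 each rise to a double bond. The vinyl group keeps its double bond as drawn.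

The members differ at C4 alone. In the 4-(trifluoromethyl)phenyl member, C4 carries a benzene ring, and the ring carbon opposite the point of attachment bears a trifluoromethyl group. In the chloro member, C4 carries a single chlorine atom. C4 stands next to C9, the atom that receives H8, and three bonds from C8, the atom that gives it up.

Each product is again a triene. C8 is now the methylene end of the conjugated diene C8, C7, C6, C4, with the varied group on C4, and the methylene carbon C9 links that diene to the vinyl group.

Both levels are asked on one set of geometries, optimised at B3LYP-D3(BJ)/def2-SVP; the numbers compared are electronic energies in the gas phase; which barrier is the lower is said only for gaps over 1.0 kcal/mol; either member's barrier starts from the reactant at its lowest located minimum.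

For the 4-(trifluoromethyl)phenyl member the barrier at M06-2X/def2-TZVP is 40.9 kcal/mol, for the chloro member it is 42.2 kcal/mol; between the two lies a gap of 1.3 kcal/mol, the 4-(trifluoromethyl)phenyl member being the lower.

At ωB97M-V/def2-TZVP, the 4-(trifluoromethyl)phenyl member has a barrier of 40.7 kcal/mol and the chloro member one of 41.9 kcal/mol; the gap is 1.2 kcal/mol, and the lower barrier is the 4-(trifluoromethyl)phenyl member's.

Going from M06-2X/def2-TZVP to ωB97M-V/def2-TZVP, the barrier of the 4-(trifluoromethyl)phenyl member moves by -0.2 kcal/mol, that of the chloro member by -0.3 kcal/mol; taken as the chloro member's barrier less the 4-(trifluoromethyl)phenyl member's, the gap is +1.3 kcal/mol at M06-2X/def2-TZVP and +1.2 kcal/mol at ωB97M-V/def2-TZVP, a move of 0.1 kcal/mol.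

Across 146 counted pairs of 105 reactions in this class, a barrier's move has a median size of 0.2 kcal/mol, a gap's move one of 0.1 kcal/mol, and eight of ten gaps move by no more than 0.4 kcal/mol; counted over the 58 pairs whose gap is called at M06-2X/def2-TZVP: the same order at ωB97M-V/def2-TZVP in 53, the other order in none, too close to call in 5; this pair is among those counted.

Turning to a further pair of the class, the gap at ωB97M-V/def2-TZVP is estimated as the gap at M06-2X/def2-TZVP, plus or minus 0.4 kcal/mol in eight cases of ten; the barriers themselves move at least twice as far: 0.2 kcal/mol in the median against 0.1 kcal/mol; the 0.4 kcal/mol comes from the spread of the gaps' moves and holds nothing of the error of either level.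

Worked on this pair: a move of 0.1 kcal/mol, within the 0.4 kcal/mol that eight of ten keep; the pair's order holds: the 4-(trifluoromethyl)phenyl member has the lower barrier at M06-2X/def2-TZVP and at ωB97M-V/def2-TZVP.

How often such an estimate holds was counted on some computed cases of the class; for further cases it may hold less often.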